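`CC[N+:2](=[CH2:1])[O-:6].Cl[C:3]#[CH:5]`

Chlorine sits on C3 of the alkyne and hydrogen on C5. On the other partner, a nitrone, C1 is a bare methylene end, O6 carries the formal negative charge, and N2 between them carries the formal positive charge and one further group. For the ethyl member the reaction is drawn as `CC[N+:2](=[CH2:1])[O-:6].Cl[C:3]#[CH:5]>>CC[N:2]1[CH2:1][CH:5]=[C:3](Cl)[O:6]1`. In every member two bonds form, C1-C5 and O6-C3, and the reacting atoms make a ring of five atoms at the transition state. C1-N2 drops to a single bond. The product, here `CC[N:2]1[CH2:1][CH:5]=[C:3](Cl)[O:6]1`, has its double bond between C3 and C5, with chlorine still on C3, and N2 ends bonded to C1, O6 and the group it came with.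

Only that group differs from member to member, and the alkyne stays the same. The four nitrones are `[CH2:1]=[N+:2]([O-:6])CC`, `[CH2:1]=[N+:2]([O-:6])CC(=O)OC`, `[CH2:1]=[N+:2]([O-:6])C1CC1` and `[CH2:1]=[N+:2]([O-:6])c1ccccc1`. N2 is bonded to both C1 and O6, so the varied group stands one atom away from each end that forms a bond. The ethyl and (methoxycarbonyl)methyl groups both reach N2 through a methylene carbon, and in the (methoxycarbonyl)methyl group that carbon bears the ester group. The cyclopropyl and phenyl groups reach N2 through a ring carbon, of a saturated three-membered ring in the one and of a six-membered ring with alternating double bonds in the other.

The forecaster reasoned that the nitrone would act mainly by giving electron density to the alkyne. It argued that electron-releasing groups on nitrogen would ease the step. The cyclopropyl group was thought to release the most through its bent ring bonds, so the forecaster expected the lowest barrier there. The ethyl group would come next as a slightly weaker alkyl donor. The ester was thought to drain density from the dipole, so the (methoxycarbonyl)methyl member should stand above the two alkyl cases. The forecaster expected the highest barrier for the phenyl member because conjugation with the ring would be lost as N2 pyramidalised.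

Unless the sentence names something else, read every energy as electronic energy at ωB97M-V/def2-TZVP on geometries from B3LYP-D3(BJ)/def2-SVP in the gas phase and every barrier as measured from the separated molecules. On the ordering of the four barriers, the blind forecast that the barriers would rise in the order the cyclopropyl member, the ethyl member, the (methoxycarbonyl)methyl member and the phenyl member does not hold: in rising order of the barrier in electronic energy above the separated molecules at ωB97M-V/def2-TZVP//B3LYP-D3(BJ)/def2-SVP in the gas phase: the phenyl member, 9.4 kcal/mol, and the (methoxycarbonyl)methyl member, 10.4 kcal/mol, about the same; the ethyl member, 12.4 kcal/mol, and the cyclopropyl member, 12.7 kcal/mol, about the same. The spread comes to a range of 3.3 kcal/mol between the lowest and the highest value of the barrier in electronic energy above the separated molecules at ωB97M-V/def2-TZVP//B3LYP-D3(BJ)/def2-SVP in the gas phase in the series.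

The charges are IAO charges and the bond orders are of Wiberg's kind, in the IAO basis, at B3LYP-D3(BJ)/def2-SVP. The transition state is early in all four members. The alkyne end that meets the methylene carbon appears in the calculation with a charge of -0.28 e on C5 at the transition state of the phenyl member and a charge of -0.29 e on C5 at the transition state of the ethyl member.

Now the reaction energies of the four members. In rising order of the reaction energy in electronic energy between the separate, relaxed molecules of the two sides at ωB97M-V/def2-TZVP//B3LYP-D3(BJ)/def2-SVP in the gas phase: the (methoxycarbonyl)methyl member, -59.1 kcal/mol, and the phenyl member, -59.0 kcal/mol, about the same; the cyclopropyl member, -56.8 kcal/mol, and the ethyl member, -56.3 kcal/mol, about the same. Does the reaction energy go along with the barrier here? Among the four members, in every pair that differs in both, the lower barrier in electronic energy above the separated molecules at ωB97M-V/def2-TZVP//B3LYP-D3(BJ)/def2-SVP in the gas phase goes with the lower reaction energy between the separate, relaxed molecules of the two sides.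

The distances at the transition state come next. The optimised structures have 2.28 Å for C1-C5 and 2.19 Å for O6-C3 at the transition state of the phenyl member, and 2.27 Å for C1-C5 and 2.17 Å for O6-C3 at the transition state of the (methoxycarbonyl)methyl member. The other two have 2.24 Å for C1-C5 and 2.13 Å for O6-C3 at the transition state of the ethyl member, and 2.21 Å for C1-C5 and 2.16 Å for O6-C3 at the transition state of the cyclopropyl member. Does the C1-C5 distance at the transition state go along with the barrier? Among the four members, in every pair that differs in both, the lower barrier in electronic energy above the separated molecules at ωB97M-V/def2-TZVP//B3LYP-D3(BJ)/def2-SVP in the gas phase goes with the longer C1-C5 distance at the transition state; in one further pair the barrier differs though that distance does not.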